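The reaction as drawn is `C=C[C:8]#[N+:6][O-:4].C[C:5](C(F)F)=[O:9]>>C=C[C:8]1=[N:6][O:4][C@@:5](C)(C(F)F)[O:9]1`. On the left, C8 carries a vinyl group and is triply bonded to N6, which bears a formal positive charge and is joined to O4, the site of the formal negative charge. In the other molecule, C5 carries a methyl group and a difluoromethyl group and is doubly bonded to O9. As drawn, from left to right, this step is a 1,3-dipolar cycloaddition of a nitrile oxide to a carbonyl group. Partner A is `C=C[C:8]#[N+:6][O-:4]`, which bears O4, N6 and C8, and partner B is `C[C:5](=[O:9])C(F)F`, which bears C5 and O9.

Two bonds form, C8-O9 and O4-C5, and they close a five-membered ring made of C8, N6, O4, C5 and O9. In the product C8 keeps its vinyl group and is bonded to N6 and O9, with C8-N6 drawn as a double bond. C5 keeps its methyl and difluoromethyl groups and now bears two oxygens, O4 and O9, and O9-C5 drops to a single bond. How far has each new bond come at the transition state? Which partner gives electrons, and what does each partner pay to bend into shape? How high is the barrier, and where does the step end?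

The saddle point, with a single imaginary frequency of 419i cm-1, has C8-O9 at 1.99 Å and O4-C5 at 2.09 Å at the transition state. The path ends with C8-O9 measuring 1.36 Å at the product end of the path and O4-C5 measuring 1.43 Å. For the progress of the bonds, bond orders are Wiberg bond orders in the IAO basis and charges are IAO charges, at B3LYP-D3(BJ)/def2-SVP. The saddle point has a bond order of 0.29 for C8-O9 at the transition state and a bond order of 0.30 for O4-C5. C8-O9 stands at 28% of its change in bond order, and O4-C5 stands at 31% of its change in bond order. At the transition state, O4-C5 and C8-O9 are about equally far along. Of the bonds already present in the partners, the calculation has a bond order of 2.10 for C8-N6 at the transition state, a bond order of 1.54 for O9-C5 and a bond order of 1.32 for N6-O4. Along the path the bonds change in one stage, and the transition state is early.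

Now the flow of electrons between the partners. Partner A has given up 0.09 e of charge at the transition state, and partner B has taken up 0.09 e of charge at the transition state. The carbon of partner A shows a charge of 0.02 e on C8 at the reactant end of the path and then a charge of 0.18 e on C8 at the transition state. Among the frontier orbitals, the gap from the HOMO of partner A to the LUMO of partner B at B3LYP-D3(BJ)/def2-SVP, 5.3 eV, is smaller than the gap from the HOMO of partner B to the LUMO of partner A at B3LYP-D3(BJ)/def2-SVP, 5.9 eV.

The energies come next. Unless something else is named, barriers are counted from the complex of the two partners and given in electronic energy, in the gas phase, at ωB97M-V/def2-TZVP//B3LYP-D3(BJ)/def2-SVP. For the height of the step, the calculation gives a barrier of 15.7 kcal/mol above the complex of the two partners, in electronic energy at ωB97M-V/def2-TZVP//B3LYP-D3(BJ)/def2-SVP in the gas phase. What does bending each partner into shape cost? The electronic distortion energy of partner B at B3LYP-D3(BJ)/def2-SVP in the gas phase, 6.5 kcal/mol, is smaller than that of partner A, 23.6 kcal/mol. The 23.6 kcal/mol of electronic energy to distort partner A, the 6.5 kcal/mol of electronic energy to distort partner B and the electronic interaction energy of -23.5 kcal/mol between them add up to the barrier of 6.6 kcal/mol in electronic energy above the separated molecules at B3LYP-D3(BJ)/def2-SVP in the gas phase. The closure of the ring comes with a reaction energy of -36.2 kcal/mol between the minima at the two ends of the path, in electronic energy at ωB97M-V/def2-TZVP//B3LYP-D3(BJ)/def2-SVP in the gas phase.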